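The ring of atoms in which the bonds change can be traced in the reaction as drawn: `N#C[c:5]1[cH:3][cH:8]o[cH:9]1.N#C[C:6]#[CH:2]>>N#C[C:5]1=[CH:3][C@H:8]2O[C@@H:9]1[CH:2]=[C:6]2C#N`. As drawn, from left to right, this step is a Diels-Alder reaction with an alkyne as the dienophile. The diene is `N#C[c:5]1[cH:3][cH:8]o[cH:9]1`, a furan: a ring of five atoms in which the oxygen is bonded to C8 and C9, and the carbons stand in the sequence C8, C3, C5, C9. In the drawing with localised bonds, C8-C3 and C5-C9 are the double bonds, and C3-C5 is the single bond that links them. C5 bears a cyano group, while C3, C8 and C9 each bear one hydrogen. The dienophile is `[CH:2]#[C:6]C#N`, whose triple bond is C6-C2; C6 bears a cyano group and C2 bears one hydrogen.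

At the saddle point the reacting atoms form a ring of six atoms: C8, C3, C5, C9, C2 and C6, in that sequence. Four of them come from the furan and two from the alkyne, and the furan oxygen is not one of the six. Two bonds form, C8-C6 and C9-C2. As drawn, C8-C6 joins the furan carbon remote from the cyano-bearing C5 to the cyano-bearing carbon of the alkyne, and C9-C2 joins the neighbour of C5 to the alkyne carbon that bears hydrogen. C3-C5 rises to a double bond. C8-C3 and C5-C9 each drop to a single bond. C6-C2 drops to a double bond.

What is new in the product, `N#C[C:5]1=[CH:3][C@H:8]2O[C@@H:9]1[CH:2]=[C:6]2C#N`, is its bicyclic frame: the oxygen now bridges C8 and C9, and the two other bridges are C3 with C5 and C2 with C6. C8 and C9 are stereocentres, each bearing one hydrogen, the oxygen and two carbons.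

In this class two molecules meet at the saddle point; level, geometries and harmonic frequencies: B3LYP-D3(BJ)/def2-SVP; ideal gases, 298.15 K, 1 atm each; barriers count from the separated molecules. Added here are the changes in zero-point energy and thermal enthalpy and the entropy term, which is minus the temperature times the change in entropy. The barrier goes from 17.9 kcal/mol in electronic energy to 29.4 kcal/mol in free energy: by +11.5 kcal/mol. The entropy term alone comes to +11.4 kcal/mol: at the saddle point two molecules move as one unit, and free motion has turned into vibration. 78 reactions counted for the class: a median correction of +12.2 kcal/mol, four in five between +11.3 kcal/mol and +12.6 kcal/mol; here it lies inside that range. For a further reaction of the class: its electronic barrier plus 12.2 kcal/mol, margin 0.9 kcal/mol: enough in at least four of five counted reactions. Here: 30.1 kcal/mol by the sum, 29.4 kcal/mol by the calculation: 0.7 kcal/mol apart, inside the margin.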